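Let us put the step on the board and read it slowly: `CO[C:7](=[O:3])[N-:4][N+:6]#[C:2]c1ccccc1Cl>>CO[c:7]1[o:3][c:2](-c2ccccc2Cl)[n:6][n:4]1`. On the left, C2 carries a benzene ring with a chlorine on the carbon next to the point of attachment, and C2 is joined by a triple bond to N6. N6 bears the formal positive charge, and N4, its neighbour, bears the formal negative charge. N4 is bonded to C7, and C7 holds two oxygens: the methoxy oxygen and the carbonyl oxygen O3. The step drawn here, read from left to right, is a ring closure of an N-acyl nitrile imine to a 1,3,4-oxadiazole. The ring closes through the carbonyl oxygen of the alkoxycarbonyl group on nitrogen, not through that group's alkoxy oxygen.

The product side, `CO[c:7]1[n:4][n:6][c:2](-c2ccccc2Cl)[o:3]1`, has a five-membered ring with two neighbouring nitrogens. Walking round that ring we meet C2, N6, N4, C7 and O3, and the methoxy group stays on C7 while the chlorinated benzene ring stays on C2. The one bond drawn as new is C2-O3, and it closes the ring. C7-O3 drops to a single bond, and N4-C7 rises to a double bond. C2-N6, drawn triple on the left, stands in the ring on the right as a double bond.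

Before we follow the atoms along the path, we fix our terms. Here is our convention: the setting, unless another is named: electronic energy, B3LYP-D3(BJ)/def2-SVP, the gas phase; a barrier is measured from the minimum at the reactant end of the path. We also agree that by bond order is meant the Wiberg bond order in the IAO basis, by charge the IAO charge. The path has a single stage.

Our eye goes to C2-O3, the bond that the ring needs. 3% into the stretch of the path in which the bonds change, the electronic energy at B3LYP-D3(BJ)/def2-SVP in the gas phase stands at 7.6 kcal/mol above the minimum at the reactant end of the path; C2-O3 is 2.51 Å long (bond order 0.09). How high does the path climb? The climb comes out as a 9.8 kcal/mol barrier in electronic energy above the minimum at the reactant end of the path at B3LYP-D3(BJ)/def2-SVP in the gas phase, and beside it stands a 7.6 kcal/mol barrier in electronic energy above the minimum at the reactant end of the path at ωB97M-V/def2-TZVP//B3LYP-D3(BJ)/def2-SVP in the gas phase. Where on the stretch does the transition state lie? The transition state comes at 36% of the stretch of the path in which the bonds change. How far has C2-O3 come at that point, and does that make the transition state early or late? Early or late is judged here by the bond order: the forming bond has come 21% of its way at the transition state (early under 40%, late over 60%), which makes it early; the place on the way, in per cent of the stretch, is a second measure. And where does C2-O3 reach the middle of its change? C2-O3 reaches half of its change at 62% of the stretch of the path in which the bonds change.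

We turn back to C2-O3, now with the ring in view. 99% into the stretch of the path in which the bonds change, the electronic energy at B3LYP-D3(BJ)/def2-SVP in the gas phase stands at 12.9 kcal/mol below the minimum at the reactant end of the path; C2-O3 is 1.46 Å long (bond order 0.97). Mind you, the point at 99% of that stretch is not the path's end: its energy stands 7.4 kcal/mol above the minimum at the product end of the path. For the whole step the calculation finds a -20.3 kcal/mol reaction energy in electronic energy between the minima at the two ends of the path at B3LYP-D3(BJ)/def2-SVP in the gas phase. With the geometries unchanged, a better level, ωB97M-V/def2-TZVP, gives this step a reaction energy of -29.5 kcal/mol.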